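`C[C:1](C)=[NH:2].C/[CH:5]=[C:3](/C)N`

Two small molecules meet here, and each carries its groups right on the reacting atoms. In the imine, C1 bears two methyl groups and is double-bonded to N2, which bears one hydrogen. In the enamine, C3 bears a methyl group and an amino group and is double-bonded to C5, which bears one methyl group and one hydrogen. The amino nitrogen takes no part in the bonds that change: it sits on C3 on both sides of the arrow. The reaction as drawn is `C[C:1](C)=[NH:2].C/[CH:5]=[C:3](/C)N>>C[C:1]1(C)[NH:2][C@@:3](C)(N)[C@H:5]1C`.

What must change can be read off the drawing. The new bonds are C5-C1 and C3-N2, so two bonds form. C3-C5 drops to a single bond, and C1-N2 drops to a single bond. The product holds a ring of four atoms, with C1, N2, C3 and C5 in that order around it.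

Which atom should bond first? From these structures one would expect the amino group to push electron density onto C5. The forecaster reasoned that C5 would be the nucleophilic end of the enamine and that C1 would accept it. It expected C5-C1 to form first, with positive charge gathering on C3 and negative charge on N2. The forecaster argued that this arrangement would be set up for N2 to close onto C3. It pictured C3-N2 forming in a later stage on the product side of the saddle point. The path should then run in two stages.

How high should the climb be, and where should its top lie? The forecaster judged the imine a weak electrophile and the enamine only moderately nucleophilic. The forecaster assumed that the gas phase would give no help to the separating charges. It expected the forming ring to raise the transition state as well. The forecaster inferred its figure for the barrier from these costs. It expected the transition state to be central, roughly midway between the separated partners and the ring.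

Now the calculation takes over. The level is B3LYP-D3(BJ)/def2-SVP in the gas phase and the energies are given in electronic energy, unless something else is named; a barrier is counted from the complex of the two partners. By bond order is meant the Wiberg bond order in the IAO basis, by charge the IAO charge.

Where do the atoms stand near the start of the stretch in which the bonds change? Look at the two distances between the partners, and at the bond order of each. 5% into the stretch of the path in which the bonds change, the electronic energy at B3LYP-D3(BJ)/def2-SVP in the gas phase stands at 31.2 kcal/mol above the complex of the two partners; C5-C1 is 2.30 Å long (bond order 0.10), C3-N2 is 2.50 Å long (0.02).

How high is the top of the path? The top of the path carries a barrier of 56.1 kcal/mol in electronic energy above the complex of the two partners at B3LYP-D3(BJ)/def2-SVP in the gas phase. Beside it stands a barrier of 56.4 kcal/mol in electronic energy above the complex of the two partners at ωB97M-V/def2-TZVP//B3LYP-D3(BJ)/def2-SVP in the gas phase. The blind forecast of 35.0 kcal/mol for the barrier in electronic energy above the complex of the two partners at B3LYP-D3(BJ)/def2-SVP in the gas phase came out 21.1 kcal/mol too low.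

Where on the path does that top lie? The transition state comes at 38% of the stretch of the path in which the bonds change. Turning to the place of the saddle point, the blind forecast that the transition state would be central does not hold: judged by how far the bond changes have come, the transition state is early.

Do the two new bonds change together or one after the other? Each has its own midpoint along the stretch. C5-C1 is half changed at 38% of the stretch of the path in which the bonds change. C3-N2 is half changed at 52% of that stretch. As for the sequence, the blind forecast that C5-C1 would change before C3-N2 along the path has the numbers leaning its way: they put C5-C1 ahead, though not by enough on every measure for a firm call. The forecast that the path would run in two stages does not hold: along the path the bonds change in one stage.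

What do the two new bonds look like past the saddle point, near the close of the stretch? 98% into the stretch of the path in which the bonds change, the electronic energy at B3LYP-D3(BJ)/def2-SVP in the gas phase stands at 7.0 kcal/mol above the complex of the two partners; C5-C1 is 1.58 Å long (bond order 0.95), C3-N2 is 1.70 Å long (0.85). The point at 98% of that stretch is not the path's end: its energy stands 10.2 kcal/mol above the minimum at the product end of the path. The calculation gives a reaction energy of -3.2 kcal/mol in electronic energy between the minima at the two ends of the path at B3LYP-D3(BJ)/def2-SVP in the gas phase.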